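The bonds to be made in `C1CC1[N+:3](=[CH2:9])[O-:8].C[C:5](C)=[CH:6]OC(F)(F)F>>C[C:5]1(C)[O:8][N:3](C2CC2)[CH2:9][C@@H:6]1OC(F)(F)F` are C9-C6 and O8-C5. C9-N3 drops to a single bond, and C6-C5 drops to a single bond. As drawn, from left to right, this step is a 1,3-dipolar cycloaddition of a nitrone to an alkene.

The nitrone `C1CC1[N+:3](=[CH2:9])[O-:8]` holds a chain of three atoms, C9, N3 and O8. C9 is a methylene end, N3 bears the formal positive charge and a cyclopropyl ring, and O8 bears the formal negative charge. The alkene `C[C:5](C)=[CH:6]OC(F)(F)F` joins C5, which bears two methyl groups and no hydrogen, to C6, which bears one hydrogen and the trifluoromethoxy group.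

In the drawn product `C[C:5]1(C)[O:8][N:3](C2CC2)[CH2:9][C@@H:6]1OC(F)(F)F`, a ring of five atoms runs through C5, O8, N3, C9 and C6, and the formal charges on N3 and O8 are gone. O8 is bonded there to N3 and C5. C9 is bonded to N3, C6 and two hydrogens. C5 keeps its two methyl groups, C6 keeps the trifluoromethoxy group, and N3 keeps the cyclopropyl ring. The product is drawn with one stereocentre, at C6.

The transition state of this step is exo, with a ring of five reacting atoms. Along the path the bonds change in one stage.

The setting, unless another is named: electronic energy, B3LYP-D3(BJ)/def2-SVP, the gas phase, with a barrier measured from the complex of the two partners. Bond orders are Wiberg bond orders in the IAO basis and charges are IAO charges.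

The pairs of atoms to look at are C9 with C6 and O8 with C5. At 1% of the stretch of the path in which the bonds change, the electronic energy at B3LYP-D3(BJ)/def2-SVP in the gas phase is 9.0 kcal/mol above the complex of the two partners, with C9-C6 at 2.72 Å (bond order 0.05), O8-C5 at 2.56 Å (0.05).

Where does the transition state lie? The transition state comes at 49% of the stretch of the path in which the bonds change.

How high is the barrier? The calculation gives an 18.2 kcal/mol barrier above the complex of the two partners, in electronic energy at B3LYP-D3(BJ)/def2-SVP in the gas phase. Beside it stands a 20.2 kcal/mol barrier above the complex of the two partners, in electronic energy at ωB97M-V/def2-TZVP//B3LYP-D3(BJ)/def2-SVP in the gas phase.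

How far have the two forming bonds changed at the transition state? At the transition state the two forming bonds stand, on average, at 38% of their change in bond order; under 40% counts as early and over 60% as late, so it is early; the per cent of the stretch measures something else, the place on the way.

The same pairs, C9 with C6 and O8 with C5, come up again on the far side of the transition state. At 75% of the stretch of the path in which the bonds change, the electronic energy at B3LYP-D3(BJ)/def2-SVP in the gas phase is 6.4 kcal/mol above the complex of the two partners, with C9-C6 at 1.80 Å (bond order 0.79), O8-C5 at 1.88 Å (0.62). The point at 75% of that stretch is not the path's end: its energy stands 27.4 kcal/mol above the minimum at the product end of the path. The step as a whole has a -21.0 kcal/mol reaction energy between the minima at the two ends of the path, in electronic energy at B3LYP-D3(BJ)/def2-SVP in the gas phase.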